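Every bond survives this step, and both ends share a single drawing: `[O:4]([CH3:12])[c:10]1ccc[cH:5][c:11]1-[n:1]1[c:2](ns/[c:3]1=[N:7]\C(=N\c1ccc(Cl)cc1)S)[NH:9]c1c(cccc1)[O:6]C`. Both energies and geometries were obtained with OrbMol v2, which is a neural network potential. The moving part is N1-C11, which joins the ring nitrogen of a heterocycle holding sulfur to a benzene ring. The motion is the passage of two linked aromatic rings through a common plane. Around N1-C11, C2 bears a nitrogen substituent, C3 bears a nitrogen substituent, C10 bears a methoxy group and C5 bears a hydrogen. The nitrogen on C2 is N9, which keeps its hydrogen H9 and carries a second benzene ring with its own methoxy oxygen, O6. The nitrogen on C3 is N7, doubly bonded to that carbon; it leads to a carbon bearing a thiol group, and from there through a further nitrogen to a chlorophenyl ring. The methoxy group on C10 has oxygen O4 and methyl carbon C12, and the hydrogen on C5 is H5.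

The drawing leaves several matters open. Which edge of the heterocycle passes which edge of the benzene ring? How far does the twist run, and what happens to the bond and the angle at the axis? Which atoms come nearest on each edge? Does H9 keep its contact with O6? Does any other bond turn along the way? What does the passage cost?

Take the passage first. At the saddle point C2 faces C5 and C3 faces C10. The torsion C2-N1-C11-C10 measures -171° at the saddle. The twist about N1-C11 is about 70° in the form it leaves, 13° at the saddle point and about 70° in the form it reaches. The geometry at the axis comes next. N1-C11 goes from 1.43 Å in the form it leaves to 1.46 Å at the transition state and to 1.43 Å in the form it reaches. The angle N1-C11-C10 goes from 119° through 126° at the transition state to 118°. The contacts on the two edges follow. Where C2 passes C5, the nearest approach is N9···H5 at 2.11 Å. On the edge where C3 faces C10, the closest contact at the saddle point is N7···O4 at 2.57 Å. The side arm on C2 has a contact of its own. The contact H9···O6 moves from 2.5 Å in the form it leaves to 2.2 Å at the transition state and to 2.9 Å in the form it reaches. The potential mimics ωB97M-V with def2-TZVPD. A turn about C10-O4 comes with the motion. The energies come last. Barriers count from the starting form, as gas-phase electronic energy. The passage carries a barrier of 29.2 kcal/mol. The path was followed from one starting conformer. The end minus the start comes to 0.5 kcal/mol, and the two count as level. The passage with C2 facing C10 was not computed.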